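The bonds to be made and broken stand in the labelled reaction `C[O:1][C:5][CH2:3]C1CCC1>>C[O:1]/[CH:5]=[CH:3]/C1CCC1`: H3-C5 forms and H3-C3 breaks. The reactant `C[O:1][C:5][CH2:3]C1CCC1` is a carbene: C5 is bonded to two neighbours, O1 and C3, and carries no hydrogen. The product `CO/C=C/C1CCC1` is an alkene built from the same atoms, so reactant and product are isomers, and both are drawn without formal charges.

As drawn, from left to right, this step is a 1,2-shift of hydrogen in a singlet carbene.

The moving atom is H3. In the reactant it is bonded to C3, a methylene carbon whose four bonds go to H3, to a second hydrogen, to C5 and to the cyclobutyl group. In the product the former H3 is bonded to C5. C5 then has three neighbours, namely the former H3, O1 and C3, and C3 also has three: C5, the second hydrogen, which stays in place, and the cyclobutyl group. Counted at the two reacting carbons, C5 goes from no hydrogen to one, and C3 goes from two hydrogens to one. Between these two carbons, C3-C5 rises to a double bond: it is drawn single in the reactant and double in the product. The O1-C5 bond is drawn single on both sides.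

Two groups stand at the reacting carbons. C5 bears the methoxy group, attached through O1, and the methyl carbon stays bonded to O1 on both sides. C3 bears the cyclobutyl group, attached through a ring carbon that carries one hydrogen of its own. That ring holds four carbon atoms, and it is drawn the same way in both structures. The remaining ring atoms are three methylene groups. The double bond of the product is drawn with the methoxy group and the cyclobutyl group on opposite sides. The reacting atoms are therefore H3, C3 and C5, with O1 bonded to C5 throughout.

Counted from the minimum at the reactant end of the path, the energies are electronic, at B3LYP-D3(BJ)/def2-SVP in the gas phase; how far a bond has come is measured by the share made of its change in Wiberg bond order from end to end of the path. The barrier comes to 20.7 kcal/mol, the reaction energy to -50.2 kcal/mol. At the saddle point H3-C5 measures 1.31 Å (bond order 0.47) and H3-C3 measures 1.34 Å (bond order 0.44). There the two forming and breaking bonds have come 50% of their way on the mean; in its class, 74 steps computed alike, the median is 48% and eight of ten lie between 38% and 52%: this step lies inside that span. Halved at the median of their reaction energies, -53.6 kcal/mol, these steps show a median of 44% at the saddle points of the more downhill half and of 51% in the other half: in this class the bonds have come less far at the saddle points of the more downhill steps; this step is of the less downhill half. From class to class: of the 116 classes computed alike, the third whose median reaction energies are the most downhill (-107.7 kcal/mol to -31.9 kcal/mol) has its classes' saddle points at a median of 27%, the middle third 40%, the third at the uphill end (-6.0 kcal/mol to +37.8 kcal/mol) 51%; this step's class, at -53.6 kcal/mol, is of the first third; for related steps textbooks know this direction, the more downhill the earlier the saddle point, as the Hammond postulate. On a next step of this step's class allow for 10 points to either side of the class's median: eight of ten or more of its steps lie within that; less far the more downhill that next step is.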